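Which bonds have to be made and broken in `C[C:3](C)=[N:8]/[C:5](N)=[C:7](\C)N>>C[C:3]1(C)[N:8]=[C:5](N)[C:7]1(C)N`? The one new bond is C7-C3, and it joins the two ends of the chain. No bond breaks outright. C3-N8 drops to a single bond, C5-C7 drops to a single bond, and C5-N8 rises to a double bond. Reading the reactant along its chain, C3 carries two methyl groups and a double bond to N8, N8 is joined to C5, C5 carries an amino group and a double bond to C7, and C7 carries a methyl group and an amino group. All of these groups stay on their atoms in the product, where C3 is bonded to both N8 and C7. At the saddle point, the reacting atoms form a ring of four atoms. That saddle point and the minima on both sides were optimised at B3LYP-D3(BJ)/def2-SVP in gas phase; every other level below is a single point on those structures. Two questions stand open. How high is the barrier to this ring closure, and how far does its value differ from level to level? The level is B3LYP-D3(BJ)/def2-SVP in the gas phase and the energies are given in electronic energy, unless something else is named; a barrier is counted from the minimum at the reactant end of the path. For the closure of C7-C3, the calculation arrives at a barrier in electronic energy above the minimum at the reactant end of the path at B3LYP-D3(BJ)/def2-SVP in the gas phase that comes to 30.3 kcal/mol. The two ends of the step are separated by a reaction energy of 2.1 kcal/mol in electronic energy between the minima at the two ends of the path at B3LYP-D3(BJ)/def2-SVP in the gas phase. The next level to take leaves out the dispersion term. A single point there yields a barrier in electronic energy above the minimum at the reactant end of the path at B3LYP/def2-SVP//B3LYP-D3(BJ)/def2-SVP in the gas phase that comes to 31.2 kcal/mol. Its counterpart for the two ends is a reaction energy of 3.0 kcal/mol in electronic energy between the minima at the two ends of the path at B3LYP/def2-SVP//B3LYP-D3(BJ)/def2-SVP in the gas phase. How far does the dispersion term move the barrier? At B3LYP-D3(BJ)/def2-SVP, in electronic energy, the D3(BJ) dispersion term moves the barrier, counted from the minimum at the reactant end of the path, by 0.9 kcal/mol, which counts as about the same. The remaining level has a different functional and a different basis set. The single point on the same saddle point comes out as a barrier in electronic energy above the minimum at the reactant end of the path at M06-2X/def2-TZVP//B3LYP-D3(BJ)/def2-SVP in the gas phase that comes to 33.2 kcal/mol. For the two ends, the counterpart is a reaction energy of 0.1 kcal/mol in electronic energy between the minima at the two ends of the path at M06-2X/def2-TZVP//B3LYP-D3(BJ)/def2-SVP in the gas phase. What is the shift against the level of the optimisation? Set against B3LYP-D3(BJ)/def2-SVP, M06-2X/def2-TZVP//B3LYP-D3(BJ)/def2-SVP raises the barrier, counted from the minimum at the reactant end of the path, by 2.9 kcal/mol, both in electronic energy in the gas phase.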